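Notes to self on a pair of hydrogen shifts. The drawing comes first, with the ethoxycarbonyl member: `CCOC(=O)/[C:8]([CH:4]=[CH2:11])=[CH:1]/[CH:9]=[CH:5]\[CH3:7]>>CCOC(=O)[C:8](=[CH:4]/[CH3:11])/[CH:1]=[CH:9]\[CH:5]=[CH2:7]`. The methyl member starts from `C/[C:8]([CH:4]=[CH2:11])=[CH:1]/[CH:9]=[CH:5]\[CH3:7]`, with the same labels on the chain. The one change is the group on C8, ethoxycarbonyl in one member and methyl in the other. The rest of the chain carries plain hydrogens: C7 is the terminal methyl end, C11 the methylene end, and C5, C9, C1 and C4 hold one hydrogen each.

Reading the bonds off the drawing, H7-C7 breaks and H7-C11 forms. C7-C5, C9-C1 and C8-C4 each rise to a double bond, while C5-C9, C1-C8 and C4-C11 each drop to a single bond. C8 lies two bonds from C11 and four from C7. It keeps all its neighbours, and two of the changing chain bonds, C1-C8 and C8-C4, meet at it.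

The forecaster pictured the moving electrons spread over the chain at the transition state, with their weight on alternate carbons including C8. It reasoned that an ester group on such a carbon should take up density by conjugation and stabilize the transition state. A methyl group would offer only weak help. The forecaster argued as well that the ester would already be conjugated with the chain in the reactant, and that part of this would be lost when the chain coils. It concluded that the ethoxycarbonyl member would have the lower barrier, with that lost conjugation limiting the gap.

Energies now. Unless something else is named, an energy here is an electronic energy at ωB97M-V/def2-TZVP on geometries from B3LYP-D3(BJ)/def2-SVP in the gas phase, and a barrier is counted from the reactant at its lowest located minimum. On the ordering of the pair, the blind forecast that the ethoxycarbonyl member would have the lower barrier holds: the barrier in electronic energy above the reactant at its lowest located minimum at ωB97M-V/def2-TZVP//B3LYP-D3(BJ)/def2-SVP in the gas phase for the ethoxycarbonyl member, 25.8 kcal/mol, is lower than that for the methyl member, 30.2 kcal/mol. The blind forecast of 1.5 kcal/mol for the gap by which the ethoxycarbonyl member would lie below the other, both barriers taken in electronic energy above the reactant at its lowest located minimum at ωB97M-V/def2-TZVP//B3LYP-D3(BJ)/def2-SVP in the gas phase, came out 2.9 kcal/mol too small. Taken from member to member, the barrier in electronic energy above the reactant at its lowest located minimum at ωB97M-V/def2-TZVP//B3LYP-D3(BJ)/def2-SVP in the gas phase of the methyl member lies 4.4 kcal/mol above that of the ethoxycarbonyl member.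

Now each transition state, bond by bond. Charges are IAO charges and bond orders are Wiberg bond orders in the IAO basis, at B3LYP-D3(BJ)/def2-SVP. The group stands on C8, and the bonds to ask about are the two at H7. H7-C7 and H7-C11 are about equally far along at the transition state of the ethoxycarbonyl member, and at the transition state of the methyl member, H7-C7 and H7-C11 are about equally far along. On the path as a whole, the transition state is central in both members. Side by side, the two members are about the same in the mean share of their change in bond order that the two forming and breaking bonds have made, the charge on H7, the charge on C7, the charge on C11 and the synchronicity, all at the transition state.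

Next, the end of the step: the reaction energy in electronic energy between the separate, relaxed molecules of the two sides at ωB97M-V/def2-TZVP//B3LYP-D3(BJ)/def2-SVP in the gas phase for the ethoxycarbonyl member, -2.1 kcal/mol, is lower than that for the methyl member, 3.4 kcal/mol. Last comes a second pair of barriers: the barrier in electronic energy above the reactant at its lowest located minimum at B3LYP-D3(BJ)/def2-SVP in the gas phase for the ethoxycarbonyl member, 20.7 kcal/mol, is lower than that for the methyl member, 24.3 kcal/mol.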